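Take the drawings in front of you and start with the atoms that will react. The dipole is the same in both cases, `COC(=O)[N-:4][N+:8](C)=[CH2:7]`: a methylene end, C7, double-bonded to N8, which also carries a methyl group, and N4, which carries a methoxycarbonyl group. What does it meet? Either `CO[C:3](C)=[CH2:1]` or `C[C:3](CO)=[CH2:1]`. In each alkene C1 is a bare methylene end and C3 bears a methyl group. So where is the one change? It is the second group on C3. In the methoxy member an oxygen is bound straight to C3, and in the hydroxymethyl member a carbon is bound there, with the hydroxyl on that carbon. The reaction as drawn for the methoxy member is `COC(=O)[N-:4][N+:8](C)=[CH2:7].CO[C:3](C)=[CH2:1]>>COC(=O)[N:4]1[N:8](C)[CH2:7][CH2:1][C@:3]1(C)OC`. Two bonds form, C7-C1 and N4-C3, while C7-N8 and C1-C3 each drop to a single bond. You can see that the varied group stands on an atom that gains a bond.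

What would you expect from the structures alone? The forecaster reasoned that the group on N4 would drain electron density from the dipole. It expected C7 to be the site that a nucleophilic alkene attacks. A methoxy group bound straight to the double bond should push density onto C1 and raise the energy of the filled alkene orbital. A hydroxymethyl group should behave close to a plain alkyl group, with a saturated carbon between its oxygen and the double bond. The forecaster thought its hydroxyl might recover part of the difference through a contact with the carbonyl oxygen. The forecaster judged that the methoxy effect would outweigh that help. It expected the methoxy member to have the lower barrier, and it guessed a size for the gap.

Energies are given in electronic energy at ωB97M-V/def2-TZVP//B3LYP-D3(BJ)/def2-SVP in the gas phase and a barrier is counted from the separated molecules, unless something else is named. The members are compared by their exo transition states, and the endo ones are left out. Endo and exo go by the alkene's methyl group here, and not by the group that is varied. Take the direction of the effect: the blind forecast that the methoxy member would have the lower barrier does not hold: the barrier in electronic energy above the separated molecules at ωB97M-V/def2-TZVP//B3LYP-D3(BJ)/def2-SVP in the gas phase for the methoxy member, 7.2 kcal/mol, is higher than that for the hydroxymethyl member, 2.5 kcal/mol. The blind forecast of 3.0 kcal/mol for the gap by which the methoxy member would lie below the other, both barriers taken in electronic energy above the separated molecules at ωB97M-V/def2-TZVP//B3LYP-D3(BJ)/def2-SVP in the gas phase, came out 7.7 kcal/mol too large. The barrier in electronic energy above the separated molecules at ωB97M-V/def2-TZVP//B3LYP-D3(BJ)/def2-SVP in the gas phase of the hydroxymethyl member lies 4.7 kcal/mol below that of the methoxy member.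

What do the two transition states look like? By bond order is meant the Wiberg bond order in the IAO basis, at B3LYP-D3(BJ)/def2-SVP. The varied group stands on C3. The bond to ask about next is N4-C3. How long is it in each member? N4-C3 at the transition state of the hydroxymethyl member, 2.46 Å, is shorter than that bond at the transition state of the methoxy member, 2.51 Å. Now turn to the methylene end of the alkene and to the progress of both bonds. The two members are about the same in the C7-C1 distance, the share of its change in bond order that C7-C1 has made and the share of its change in bond order that N4-C3 has made, all at the transition state. Within the methoxy member, at the transition state of the methoxy member, C7-C1 is further along than N4-C3, and the optimised structure has 2.22 Å for C7-C1 and 2.51 Å for N4-C3 at the transition state of the methoxy member. The hydroxymethyl structure has 2.24 Å for C7-C1 and 2.46 Å for N4-C3 at the transition state of the hydroxymethyl member. Where on the path do these points stand? The transition state is early in both members.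

Where does the step end? The reaction energy in electronic energy between the separate, relaxed molecules of the two sides at ωB97M-V/def2-TZVP//B3LYP-D3(BJ)/def2-SVP in the gas phase for the hydroxymethyl member, -56.7 kcal/mol, is lower than that for the methoxy member, -49.5 kcal/mol. And at the level of the geometries themselves? The barrier in electronic energy above the separated molecules at B3LYP-D3(BJ)/def2-SVP in the gas phase for the methoxy member, 1.0 kcal/mol, is higher than that for the hydroxymethyl member, -4.9 kcal/mol.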